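`C[C@H:5](Oc1ccccc1)/[CH:1]=[CH:9]\[CH:7]=[CH2:6]`

I start with C5. It carries a methyl group, a phenoxy group bound through oxygen, and one hydrogen, H5. C5 has four different groups on it, so it is a stereocentre. Next to it stands C1, and C1 is double-bonded to C9. C9 is joined to C7, and C7 is double-bonded to the methylene end, C6. The reactant is `C[C@H:5](Oc1ccccc1)/[CH:1]=[CH:9]\[CH:7]=[CH2:6]`.

H5 is the atom I watch. In both products it sits on C6. I commit to that: H5-C5 breaks and H5-C6 forms. The double bonds then shift along the chain. C5-C1 rises to a double bond. C1-C9 drops to a single bond. C9-C7 rises to a double bond. C7-C6 drops to a single bond. Written out with its labels, the first path is `C[C@H:5](Oc1ccccc1)/[CH:1]=[CH:9]\[CH:7]=[CH2:6]>>C/[C:5](Oc1ccccc1)=[CH:1]/[CH:9]=[CH:7]\[CH3:6]`.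

Now the fork. Two products can come from this one reactant. The ZZ-alkenes path ends at `[CH3:6]/[CH:7]=[CH:9]\[CH:1]=[C:5](\C)Oc1ccccc1`. The EZ-alkenes path ends at `[CH3:6]/[CH:7]=[CH:9]\[CH:1]=[C:5](/C)Oc1ccccc1`. Both make and break the same bonds. I compare the two drawings. They differ at the C5-C1 double bond, in which of the methyl and phenoxy groups stands on the side of C9.

What would one expect from these structures alone? The forecaster pictured one group on C5 turned inward toward C6 and the other outward. The forecaster thought that the ZZ-alkenes path would put the phenoxy group inward and the methyl group outward, and that the EZ-alkenes path would do the reverse. The forecaster expected the inward place to be the tight one, facing the hydrogens on C6. It reasoned that the phenoxy group would be slim at its point of attachment, with a ring that could swing away. It argued that the methyl group would have no such escape. The forecaster thought that a methyl group tucked toward C6 should raise the barrier of the EZ-alkenes path. The forecaster expected that the ZZ-alkenes path would have the lower barrier. It guessed a size for that gap as well.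

Now the energies: barriers are counted from the reactant at its lowest located minimum; unless something else is named they are given in electronic energy, in the gas phase, at ωB97M-V/def2-TZVP//B3LYP-D3(BJ)/def2-SVP. As to the order of the two barriers, the blind forecast that the ZZ-alkenes path would have the lower barrier does not hold: the barrier in electronic energy above the reactant at its lowest located minimum at ωB97M-V/def2-TZVP//B3LYP-D3(BJ)/def2-SVP in the gas phase on the EZ-alkenes path, 37.3 kcal/mol, is lower than that on the ZZ-alkenes path, 40.7 kcal/mol. The blind forecast of 1.5 kcal/mol for the gap by which the ZZ-alkenes path would lie below the other, both barriers taken in electronic energy above the reactant at its lowest located minimum at ωB97M-V/def2-TZVP//B3LYP-D3(BJ)/def2-SVP in the gas phase, came out 4.9 kcal/mol too large.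

Next I follow each path to its transition state. I take the ZZ-alkenes path and look at H5. H5-C6 at the ZZ-alkenes transition state, 1.43 Å, and H5-C5, 1.44 Å, are about the same. Progress needs a yardstick: the bond orders are of Wiberg's kind, in the IAO basis, at B3LYP-D3(BJ)/def2-SVP. H5-C5 and H5-C6 are about equally far along at the ZZ-alkenes transition state.

I turn to the EZ-alkenes path and look at H5 again. H5-C6 at the EZ-alkenes transition state, 1.42 Å, and H5-C5, 1.43 Å, are about the same. At the EZ-alkenes transition state, H5-C5 and H5-C6 are about equally far along.

Where on the path do these saddle points stand? The transition state is central in both paths. Set side by side, the two paths are about the same in the H5-C6 distance, the H5-C5 distance, the mean share of their change in bond order that the two forming and breaking bonds have made and the synchronicity, all at the transition state.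

Now I compare the paths directly. The calculation settles it: the EZ-alkenes path is favoured over the ZZ-alkenes path, of the paths computed. In numbers, the barrier in electronic energy above the reactant at its lowest located minimum at ωB97M-V/def2-TZVP//B3LYP-D3(BJ)/def2-SVP in the gas phase of the EZ-alkenes path lies 3.4 kcal/mol below that of the ZZ-alkenes path.

What about the two products? Here the reaction energy in electronic energy between the separate, relaxed molecules of the two sides at ωB97M-V/def2-TZVP//B3LYP-D3(BJ)/def2-SVP in the gas phase on the ZZ-alkenes path, -5.0 kcal/mol, and that on the EZ-alkenes path, -4.5 kcal/mol, are about the same.

One check remains, with the method that gave the geometries. The barrier in electronic energy above the reactant at its lowest located minimum at B3LYP-D3(BJ)/def2-SVP in the gas phase on the EZ-alkenes path, 33.1 kcal/mol, is lower than that on the ZZ-alkenes path, 35.9 kcal/mol.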